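`[H]/N=[CH:5]/[CH2:8]/[N:1]=[N:2]/C`

The ring to keep in view exists at the saddle point: four reacting atoms, C5, C8, N1 and N2. The step as drawn: `[H]/N=[CH:5]/[CH2:8]/[N:1]=[N:2]/C>>[H]/N=[CH:5]/[N:2](C)[N:1]=[CH2:8]`. A carbon-nitrogen bond forms, a carbon-carbon bond breaks, a carbon-nitrogen single bond becomes a double bond and a nitrogen-nitrogen double bond becomes a single bond: this pattern the step shares with the other members of its class, steps that start from one molecule, all from a public data set, all recomputed at one level. The sorting looks at the changing bonds and at which of them share an atom, at nothing beyond in the molecule; the members hold up to 10 non-hydrogen atoms.

The reactant is an open chain of six heavy atoms, and it carries no formal charge. One end is a nitrogen bearing a single hydrogen and double-bonded to C5. C5 carries one hydrogen and is joined to C8, a methylene carbon with two hydrogens. C8 is joined to N1 by a single bond, N1 is double-bonded to N2, and N2 bears the methyl group at the other end of the chain. N1 and N2 carry no hydrogen. In this molecule C5 and N2 are linked only through C8 and N1, three bonds apart.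

Now the changes. C8-C5 breaks and C5-N2 forms. C8-N1 rises to a double bond, and N1-N2 drops to a single bond. The product is branched at N2, which now bears three single bonds: to the methyl carbon, to N1 and to C5. C8 is now a terminal methylene group, double-bonded to N1.

Both barriers count from the minimum at the reactant end of the path, at B3LYP-D3(BJ)/def2-SVP in the gas phase, with geometries and harmonic frequencies of that level; in this class one molecule passes through the saddle point. A barrier with zero-point energy is the electronic barrier plus the change in the energy that vibrations retain at absolute zero. The electronic barrier of this step, 53.8 kcal/mol, becomes 52.4 kcal/mol with zero-point energy: the correction amounts to -1.4 kcal/mol. 31 of this class's steps give a median correction of -2.1 kcal/mol; their middle four fifths span -2.9 kcal/mol to -1.4 kcal/mol; the step told here lies at the upper end of that range. On a further step of the class take 2.1 kcal/mol off the electronic barrier and keep a margin of 0.8 kcal/mol: that held in at least four of five counted steps. Tried on this step: 53.8 kcal/mol with 2.1 kcal/mol taken off comes to 51.7 kcal/mol; the calculation gives 52.4 kcal/mol: 0.7 kcal/mol off, inside the margin.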